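The forecaster could see the structures, the bonds that change, the level, the medium and what was asked. It could see no energy, no length and no charge from the calculation. I start where it started, with the drawing: `[O-][N+:6]([O-])=[CH:2]c1ccccc1Cl.[CH2:4]=[O:5]>>O=[N+:6]([O-])[C@@H:2](c1ccccc1Cl)[CH2:4][O-:5]`. The step drawn here, read from left to right, is an addition of a nitronate to an aldehyde, the carbon-carbon step of the Henry reaction. Partner A is `[O-][N+:6]([O-])=[CH:2]c1ccccc1Cl`, which bears C2 and N6, and partner B is `[CH2:4]=[O:5]`, which bears C4 and O5.

I read the atoms one at a time. C2 carries one hydrogen, the ring and N6. N6 carries two oxygens. The chlorine stands on the ring carbon next to the one that bears C2. C4 carries two hydrogens and O5. The drawing fixes the bond changes. C2-C4 forms. C2-N6 drops to a single bond. One N6-O bond rises to a double bond. C4-O5 drops to a single bond. O5 ends as the negatively charged oxygen of the product. That is all the drawing gives me.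

Now the forecaster's reasoning. The forecaster reasoned that C2 would be the nucleophilic carbon and C4 the electrophilic one. It expected the nitro group and the ring to stabilise the anion. It reasoned that part of this stabilisation would have to be given up on the way to the bond, and that this would raise the barrier. The chlorine was thought to pull electron density away and slightly lower the nucleophilicity. Against that, the forecaster judged partner B to be among the easiest carbonyls to attack. It expected the continuum to stabilise the developing alkoxide nearly as well as the nitronate. The forecaster guessed one figure for the barrier from these opposing effects. It pictured the forming bond as partly made at the transition state. It guessed a length for C2-C4 from that picture. It expected the transition state to be central.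

Now the calculation. What follows is electronic energy at ωB97M-V/def2-TZVP on geometries from B3LYP-D3(BJ)/ma-def2-SVP (with p functions on hydrogen) in a conductor-like polarizable continuum model of dimethyl sulfoxide wherever nothing else is named, with each barrier counted from the complex of the two partners; the geometries were optimised in that medium too. I take the climb to the saddle point. The calculation gives a 6.8 kcal/mol barrier in electronic energy above the complex of the two partners at ωB97M-V/def2-TZVP//B3LYP-D3(BJ)/ma-def2-SVP (with p functions on hydrogen) in a conductor-like polarizable continuum model of dimethyl sulfoxide. The blind forecast of 10.0 kcal/mol for the barrier in electronic energy above the complex of the two partners at ωB97M-V/def2-TZVP//B3LYP-D3(BJ)/ma-def2-SVP (with p functions on hydrogen) in a conductor-like polarizable continuum model of dimethyl sulfoxide was 3.2 kcal/mol too high. I go on to the other end of the path. Then comes a reaction energy in electronic energy between the minima at the two ends of the path at ωB97M-V/def2-TZVP//B3LYP-D3(BJ)/ma-def2-SVP (with p functions on hydrogen) in a conductor-like polarizable continuum model of dimethyl sulfoxide that comes to 0.3 kcal/mol.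

I go back to the saddle point and split its energy by partner. The electronic distortion energy of partner B at B3LYP-D3(BJ)/ma-def2-SVP (with p functions on hydrogen) in a conductor-like polarizable continuum model of dimethyl sulfoxide, 12.0 kcal/mol, is larger than that of partner A, 8.5 kcal/mol. Opposite these two costs stands an electronic interaction energy of -18.9 kcal/mol between the two distorted partners at the transition state at B3LYP-D3(BJ)/ma-def2-SVP (with p functions on hydrogen) in a conductor-like polarizable continuum model of dimethyl sulfoxide.

Now the geometry of the new bond. The optimised structure has C2-C4 measuring 1.93 Å at the transition state. The forecast of 2.08 Å for C2-C4 was 0.15 Å too long, which counts as a hit. The path then ends with C2-C4 measuring 1.60 Å at the product end of the path.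

I still need a scale for the electrons. Bond orders are Wiberg bond orders in the IAO basis and charges are IAO charges, at B3LYP-D3(BJ)/ma-def2-SVP (with p functions on hydrogen). I begin with the two carbons that meet. The calculation assigns a charge of -0.21 e on C2 at the reactant end of the path, then a charge of -0.15 e on C2 at the transition state. The partner carbon has a charge of 0.15 e on C4 at the reactant end of the path, then a charge of 0.08 e on C4 at the transition state.

Now three of the bonds, one at a time. The new bond shows a bond order of 0.51 for C2-C4. Beside it stand a bond order of 1.09 for C2-N6 and a bond order of 1.46 for C4-O5. C2-C4 stands at 56% of its change in bond order. That leaves the place of the saddle point on the path: the blind forecast that the transition state would be central holds: the transition state is central.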